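Start at the reactant end of the path, before any bond has started to change. The step as drawn is `COC(=O)[C:9]1=[CH:8][C@@:3](C)([C:6](=O)OC)[CH:1]=[CH:7]1>>COC(=O)[C:9]1=[CH:7][CH:1]=[C:3](C)[C@@H:8]1[C:6](=O)OC`. As drawn, from left to right, this step is a [1,5]-sigmatropic shift of an acyl group around a cyclopentadiene ring.

The reactant is a ring of five carbons, and reading round it the atoms run C9, C8, C3, C1 and C7, with C7 joined back to C9 by a single bond. C3 is the one saturated carbon of the ring. It holds a methyl group and an ester group, and the carbonyl carbon of that ester group, C6, is the atom attached to C3. To either side of C3 stand C8 and C1, and each of these ring carbons carries one hydrogen. C8 is double-bonded to C9, and C1 is double-bonded to C7. C7 carries one hydrogen as well. C9 carries the second ester group of the molecule, which stays in place through the whole step and sits right next to C8.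

Now follow the ester group on C6, which is the group that travels. It keeps its carbonyl oxygen and its methoxy group, and it goes from one ring carbon to the neighbouring one. C6-C3 breaks. C6-C8 forms in the same step. The methyl group stays on C3, and the hydrogen stays on C8.

The ring has to rearrange its double bonds to go with this. C8-C9 drops to a single bond. C7-C1 drops to a single bond as well. C3-C1 rises to a double bond, and C9-C7 rises to a double bond.

The product is again a ring of five carbons, with the same atoms in the same order. Its saturated carbon is now C8, which holds one hydrogen and the travelling ester group. One neighbour of C8 is C3, now a doubly bonded ring carbon with its methyl group. The other neighbour is C9, also doubly bonded, with the second ester group. C1 and C7 each still carry their one hydrogen, and they are now joined by a single bond between the two double bonds of the ring.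

Counted from the minimum at the reactant end of the path, the energies are electronic, at B3LYP-D3(BJ)/def2-SVP in the gas phase; how far a bond has come is measured by the share made of its change in Wiberg bond order from end to end of the path. 25.6 kcal/mol is the barrier, -7.1 kcal/mol the reaction energy. The saddle point in numbers: C6-C8 1.89 Å (bond order 0.43) and C6-C3 1.88 Å (bond order 0.44). On the mean the two forming and breaking bonds have come 49% of their way at the saddle point; the 184 steps of its class computed alike show a median of 49%, eight of ten between 48% and 52%: this step lies at that median. Up to a reaction energy of -2.7 kcal/mol, their median, these steps make up the half with the lower reaction energies, with saddle points at a median of 49%; the other half at 50%: within a point of each other: in this class the two halves do not part; this step is of the half with the lower reaction energies. Three classes, computed alike and ordered by their median reaction energies, each with that median and, behind it, the median of how far the bonds have come at its saddle points: 207 steps of the kind an addition of a singlet carbene to an alkyne (a cyclopropene forms): -55.8 kcal/mol, 27%; 511 steps of the kind a 1,3-dipolar cycloaddition of a sulfine (a thiocarbonyl oxide) to an alkene: -32.1 kcal/mol, 37%; this step's own class, 184 steps: -2.7 kcal/mol, 49%. In this step's class the bonds have come within 3 points of the class's median in eight of ten or more of the steps: so much to allow for on a next step of the class. At the more reliable ωB97M-V/def2-TZVP the median reaction energy for the 1,3-dipolar cycloaddition of a sulfine to an alkene would be about -28 kcal/mol in place of -32.1 kcal/mol.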